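The bonds that have to be made and broken lie among the labelled atoms of the reaction as drawn: `Fc1cc(F)cc(-[c:1]2nc[cH:4][n:6][n:9]2)c1.FC(F)C[C:2]#[CH:8]>>Fc1cc(F)cc(-[c:1]2nc[cH:4][cH:8][c:2]2CC(F)F)c1.[N:6]#[N:9]`. As drawn, from left to right, this step is a Diels-Alder reaction of a triazine or pyridazine with an alkyne in which dinitrogen leaves in the same kinetic step. From the saddle point the path followed at this level leads down to the aromatic ring and dinitrogen and passes the bicyclic adduct's geometry without stopping at a minimum.

On the product side, C1-C2 and C4-C8 are new bonds; C1-N9 and N6-C4 are lost. The first reactant is a triazine, a six-membered ring with three nitrogen atoms, joined through one ring carbon to a phenyl ring with two fluorine atoms, both meta to that link. The second reactant is a terminal alkyne with a difluoroethyl group on its inner carbon. C1 is the triazine carbon that bears the phenyl ring, and it lies between N9 and the unlabelled ring nitrogen. C4 bears one hydrogen and is bonded to N6, and N6 is bonded to N9. Neither N6 nor N9 carries a substituent. In the alkyne, C2 bears the difluoroethyl group, a methylene attached to a carbon with two fluorine atoms and one hydrogen, and C8 bears one hydrogen.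

Two molecules stand on the product side. One is dinitrogen, with N6 and N9 triply bonded to each other. The other is a pyridine, a six-membered ring with one nitrogen atom. The phenyl ring and the difluoroethyl group stand on its neighbouring ring carbons C1 and C2, and the ring nitrogen is bonded to C1. C2 and C8, triply bonded in the alkyne, are neighbours in the pyridine ring, and C8 is bonded to C4.

The energies are electronic, in the gas phase; each reaction energy is taken between the separate, relaxed molecules of the two sides; the geometries come from B3LYP-D3(BJ)/def2-SVP and stay the same at both levels. This step's reaction energy reads -89.4 kcal/mol at B3LYP/def2-SVP and -94.5 kcal/mol at B3LYP-D3(BJ)/def2-SVP, a shift of -5.1 kcal/mol. Over 156 counted steps of this class, the median shift is -3.9 kcal/mol and eight of ten fall between -5.6 kcal/mol and -2.8 kcal/mol; this step is among those counted and lies inside that span. On a further step of the class, take 3.9 kcal/mol off its reaction energy at B3LYP/def2-SVP to estimate the one at B3LYP-D3(BJ)/def2-SVP; the margin is 1.7 kcal/mol, that span's farthest reach from its median; such a margin covers the move from one level to the other and says nothing of the error left at the second. For this step the rule yields -89.4 kcal/mol less 3.9 kcal/mol, that is -93.3 kcal/mol, against -94.5 kcal/mol at B3LYP-D3(BJ)/def2-SVP; 1.2 kcal/mol apart, inside the margin.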